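`Fc1c(F)c(F)c([N:8]=[N+:7]=[N-:2])c(F)c1F.CS(=O)(=O)[C:4](C)=[CH2:9]`

Two bonds have to be made, N8-C4 and N2-C9, in the reaction `Fc1c(F)c(F)c([N:8]=[N+:7]=[N-:2])c(F)c1F.CS(=O)(=O)[C:4](C)=[CH2:9]>>CS(=O)(=O)[C@:4]1(C)[N:8](c2c(F)c(F)c(F)c(F)c2F)[N:7]=[N:2][CH2:9]1`. As drawn, no bond breaks. As drawn, from left to right, this step is a 1,3-dipolar cycloaddition of an azide to an alkene.

The azide chain runs N8, N7, N2: N8 carries the phenyl ring with its five fluorine atoms, and N2 is the terminal nitrogen, bonded to N7 alone. The alkene has C4 and C9 as its two carbons. C9 is a methylene end, and C4 carries a methyl group and the methylsulfonyl group. In the drawn product N8 is joined to C4 and N2 to C9, so a ring of five atoms closes: C4, N8, N7, N2 and C9. The azide brings three of these atoms, N8, N7 and N2, and the alkene brings two, C4 and C9. The phenyl ring on N8 and the methylsulfonyl group on C4 thus stand on adjacent ring atoms, while C9 carries two hydrogens and N2 carries none. C4 is a stereocentre in the product, bearing the methyl group, the methylsulfonyl group, N8 and C9. C4-C9 drops to a single bond, and so does N8-N7. The ring keeps a nitrogen-nitrogen double bond between N7 and N2.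

The drawing stops there. It shows neither how high the path goes nor where along it the transition state lies. Two conventions are needed to follow it. Unless something else is named, an energy here is an electronic energy at B3LYP-D3(BJ)/def2-SVP in the gas phase and a barrier is counted from the complex of the two partners. The bond orders are of Wiberg's kind, in the IAO basis.

Where does the transition state lie? 46% of the stretch of the path in which the bonds change lies before the transition state. The pairs to look at there are N8 with C4 and N2 with C9. 46% into the stretch of the path in which the bonds change, the electronic energy at B3LYP-D3(BJ)/def2-SVP in the gas phase stands at 21.5 kcal/mol above the complex of the two partners; N8-C4 is 2.18 Å long (bond order 0.31), N2-C9 is 1.99 Å long (0.46).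

How high is this barrier? The calculation gives a barrier that comes to 21.5 kcal/mol in electronic energy above the complex of the two partners at B3LYP-D3(BJ)/def2-SVP in the gas phase. Beside it stands a barrier that comes to 24.6 kcal/mol in electronic energy above the complex of the two partners at ωB97M-V/def2-TZVP//B3LYP-D3(BJ)/def2-SVP in the gas phase.

How far have the two forming bonds come at the transition state? The two forming bonds have made 39% of their change in bond order at the transition state, on average: by that measure (under 40% early, over 60% late) it is early; where it lies on the way, in per cent of the stretch, is another measure. Along the path the bonds change in one stage.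

Past the transition state, the atoms to look at remain N8, C4, N2 and C9. 99% into the stretch of the path in which the bonds change, the electronic energy at B3LYP-D3(BJ)/def2-SVP in the gas phase stands at 3.3 kcal/mol below the complex of the two partners; N8-C4 is 1.59 Å long (bond order 0.88), N2-C9 is 1.49 Å long (0.98). The path goes on beyond the point at 99% of that stretch: the energy there is still 8.7 kcal/mol above the minimum at the product end of the path. The calculation finds a reaction energy that comes to -12.0 kcal/mol in electronic energy between the minima at the two ends of the path at B3LYP-D3(BJ)/def2-SVP in the gas phase.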